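The forecaster had the drawn structures, the list of bonds that change, and the method and medium to be used. It had no geometry and no energy. The starting material is `[H]/N=C(\O)OC(C)CC`, written with labels as `[H]/[N:9]=[C:3](\O)O[CH:8](C)[CH2:7][CH3:1]`. The products are `CC1OC1(N)O` and `C=C`.

Reading the drawings is simple enough. H1 sits on the terminal carbon C1 of the ethyl branch, and C1 is joined to C7, which is joined to C8, the carbon that carries the methyl group and the ether oxygen. That oxygen leads to C3, which bears the hydroxyl group and the imine nitrogen N9. In the step the C1-H1 bond breaks and the N9-H1 bond forms. The C8-C7 bond breaks, which sets C1 and C7 free as ethylene. The C8-C3 bond forms, and with the oxygen that already links these two carbons it gives a ring of three atoms in the product.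

The forecaster reasoned that the groups around the reacting atoms would help only slightly. It thought that N9 could take up the hydrogen reasonably well, and that the two oxygens on C3 would steady that carbon as it becomes saturated. It expected the methyl group to ease the departure of C7 from C8. The forecaster judged that none of this would pay for making a three-membered ring plus ethylene, so it expected a costly reaction with a costly barrier. From that cost the forecaster inferred that the transition state would lie close to the products. It pictured C1-H1 as clearly stretched there, and it pictured C8-C3 as already drawn in toward bonding distance.

Now the computed saddle point, where the reacting atoms form a ring of six. It has a single imaginary frequency of 1084i cm-1. The ring-closing contact comes first in this walk through the geometry: the optimised structure has C8-C3 measuring 1.89 Å at the transition state, against C8-C3 measuring 1.47 Å at the product end of the path. On this distance, the blind forecast of 2.00 Å for C8-C3 at the transition state came out 0.11 Å too long, which counts as a hit. The next bond to look at is the one that gives up the hydrogen. It starts with C1-H1 measuring 1.10 Å at the reactant end of the path, and the saddle point shows C1-H1 measuring 1.53 Å at the transition state. The forecast of 1.35 Å for C1-H1 came out 0.18 Å too short. The other two changing bonds complete the geometry, with N9-H1 measuring 1.19 Å and C8-C7 measuring 2.13 Å.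

How far has each bond come at this point? A word on definitions is needed here: charges are IAO charges and bond orders are Wiberg bond orders in the IAO basis, at B3LYP-D3(BJ)/def2-SVP. By that count, C1-H1 has covered 67% of the way to its product bond order at the transition state, and N9-H1 has covered 63% of the way to its product bond order. For the two carbon-carbon changes, C8-C7 has covered 54% of the way to its product bond order, while C8-C3 has covered 41% of the way to its product bond order. Over the set, on average the four forming and breaking bonds stand at 56% of their change in bond order, and the calculation assigns a synchronicity of 0.90 at the transition state. As for where the saddle point lies between the two ends, the blind forecast that the transition state would be late does not hold: the transition state is central.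

That leaves the energies. For these, energies are given in electronic energy at ωB97M-V/def2-TZVP//B3LYP-D3(BJ)/def2-SVP in the gas phase, unless something else is named, and a barrier is counted from the minimum at the reactant end of the path. The products come out with a reaction energy in electronic energy between the minima at the two ends of the path at ωB97M-V/def2-TZVP//B3LYP-D3(BJ)/def2-SVP in the gas phase that comes to 40.6 kcal/mol. The climb to the saddle point is a 99.3 kcal/mol barrier in electronic energy above the minimum at the reactant end of the path at ωB97M-V/def2-TZVP//B3LYP-D3(BJ)/def2-SVP in the gas phase. Against that figure, the blind forecast of 62.0 kcal/mol for the barrier in electronic energy above the minimum at the reactant end of the path at ωB97M-V/def2-TZVP//B3LYP-D3(BJ)/def2-SVP in the gas phase came out 37.3 kcal/mol too low.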